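What could the forecaster see, and what was hidden from it? It had the two drawn structures, the open chain `C[C:3](=[C:6]=O)/[N:7]=[C:1](/C)N` and the ring `C[C:3]1=[N:7][C:1](C)(N)[C:6]1=O`, the list of bonds that change, and the method. It had no energy, no length and no bond order.

What do the drawings alone say? C1 carries a methyl group and an amino group and is doubly bonded to N7. N7 is singly bonded to C3, and C3 is doubly bonded to C6, which bears the oxygen. In the product a new bond C1-C6 closes a ring of four atoms. C3-C6 drops to a single bond, C3-N7 rises to a double bond, and C1-N7 drops to a single bond.

How did the forecast proceed from there? The forecaster reasoned that the small ring and the lost conjugation of the open chain should make the closure cost energy. It reasoned that a transition state on such a path should look like the ring and not like the chain. The new bond was therefore expected to be close to made at the saddle point. On the barrier, the forecaster thought that the ketene end would react readily and that the electrocyclic closure would be allowed. The forecaster held that the cost of drawing the chain into a square would keep the barrier from being small.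

What has to be known first? Whether there is a single saddle point, and where the closing atoms stand in it. The calculation finds that the path runs in one stage, and the saddle point has a single imaginary frequency of 677i cm-1. For the closing pair the calculation gives a C1-C6 distance of 2.27 Å at the transition state, against a C1-C6 distance of 1.57 Å at the product end of the path.

How much bonding does that distance hold? A convention is needed here: by bond order is meant the Wiberg bond order in the IAO basis, by charge the IAO charge, at B3LYP-D3(BJ)/def2-SVP. The calculation gives a bond order of 0.34 for C1-C6 at the transition state, and C1-C6 has covered 36% of the way to its product bond order. Around the ring it gives a bond order of 1.17 for C3-C6, a bond order of 1.55 for C3-N7 and a bond order of 1.26 for C1-N7.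

How high is the climb, and where does the path end? Another convention: what follows is electronic energy at ωB97M-V/def2-TZVP on geometries from B3LYP-D3(BJ)/def2-SVP in the gas phase wherever nothing else is named, with each barrier counted from the minimum at the reactant end of the path. The calculation gives a 45.1 kcal/mol barrier in electronic energy above the minimum at the reactant end of the path at ωB97M-V/def2-TZVP//B3LYP-D3(BJ)/def2-SVP in the gas phase. For the two ends it gives a reaction energy of 1.0 kcal/mol in electronic energy between the minima at the two ends of the path at ωB97M-V/def2-TZVP//B3LYP-D3(BJ)/def2-SVP in the gas phase.

Now the verdicts, item by item. On the length of the new bond: the blind forecast of 2.00 Å for C1-C6 at the transition state came out 0.27 Å too short. On the place of the saddle point along the path: the blind forecast that the transition state would be late does not hold: the saddle point is early. On the height: the blind forecast of 26.0 kcal/mol for the barrier in electronic energy above the minimum at the reactant end of the path at ωB97M-V/def2-TZVP//B3LYP-D3(BJ)/def2-SVP in the gas phase came out 19.1 kcal/mol too low.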